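Look at the bonds to be made and broken in `Cc1ccc(C[S:1][O:5][CH2:4][C:3]#[CH:9])cc1>>Cc1ccc(C[S@:1]([CH:9]=[C:3]=[CH2:4])=[O:5])cc1`: C9-S1 forms and C4-O5 breaks. As drawn, from left to right, this step is a [2,3]-sigmatropic rearrangement of a propargylic sulfenate to an allenyl sulfoxide.

What do you have on the left? You have a sulfur, S1, with two single bonds: one to the benzylic methylene carbon of a para-methylbenzyl group, the other to O5. O5 is bonded to C4, a methylene carbon, and C4 is bonded to C3. C3 is joined by a triple bond to C9, the end of the chain, which bears one hydrogen.

And on the right? S1 now has three partners: the para-methylbenzyl group, O5 as a doubly bonded oxygen, and C9. C9 bears one hydrogen and is doubly bonded to C3, and C3 is doubly bonded to C4, a methylene end with two hydrogens. C3 bears no hydrogen on either side. S1 is drawn with a defined configuration in the product.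

Which other bonds differ between the two drawings? C3-C4, a single bond in the reactant, rises to a double bond. O5-S1 rises to a double bond too. C9-C3 is a triple bond on the left and a double bond on the right. You will find no formal charge drawn on either side.

All energies are electronic energies in the gas phase; both levels are run on one set of geometries, from B3LYP-D3(BJ)/def2-SVP; by reaction energy is meant the difference between the reactant and the product, each at its lowest located minimum. This step's reaction energy is 2.3 kcal/mol at B3LYP-D3(BJ)/def2-SVP and -4.6 kcal/mol at ωB97M-V/def2-TZVP: a shift of -6.9 kcal/mol; so the reaction energy changes sign with the level. In this class, with 89 steps counted, the median shift is -7.8 kcal/mol, with eight of ten between -9.2 kcal/mol and -6.7 kcal/mol; this step is among those counted and lies inside that span. With a further step of this class in hand, the reaction energy at ωB97M-V/def2-TZVP is estimated as the one at B3LYP-D3(BJ)/def2-SVP less 7.8 kcal/mol, with a margin of 1.4 kcal/mol, as far as that span reaches from the median; that margin is on the change of level alone. Applied to this step, the rule turns 2.3 kcal/mol into -5.5 kcal/mol (less 7.8 kcal/mol), against -4.6 kcal/mol at ωB97M-V/def2-TZVP, 0.9 kcal/mol away, inside the margin.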